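A: Take the step as drawn: `C1[C@@H](CC[C@@H]([C@H]2C1=C(C)C(=O)C2)C)[C:8](=[CH2:6])C(=O)NCc1cn(nn1)Cc1c(cccc1)C.C1CC[CH:9]CC1>>[CH2:6]([C:8]([C@@H]1CC[C@@H]([C@H]2C(C1)=C(C(C2)=O)C)C)C(=O)NCc1nnn(c1)Cc1c(cccc1)C)[CH:9]1CCCCC1`. C8 carries the amide carbonyl and a ring carbon of the fused ring system, while C6 is a plain methylene, bonded to C8 and two hydrogens. C9 is the radical carbon of the cyclohexyl radical, with a methylene group on each side.

B: Which bonds have to change?

A: C6-C9 forms, and C6-C8 turns into a single bond. No bond is drawn breaking. In the product, C8 is the carbon with the unpaired electron, and it sits next to the carbonyl.

A: The change drawn is an attack of a carbon radical at the methylene carbon of an alkene that bears a carbonyl group.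

B: How far apart are C6 and C9 in the transition state, and what does the alkene bond look like there?

A: The optimised transition state has C6-C9 at 2.30 Å in the transition structure, with C6-C8 of length 1.36 Å at the saddle point.

B: And what stands on either side of that picture?

A: The substrate's side has a C6-C8 separation of 1.33 Å at the path's start. The other side has C6-C8 measuring 1.50 Å at the product end, and beside it C6-C9 measuring 1.55 Å at the path's end.

B: What is the barrier, and where does the step finish?

A: For the energies, gas-phase free energy (298 K and 1 atm, low modes after Grimme) is meant, counted from the two partners' complex. Behind energies and structures stands a neural network potential named OrbMol v2. For this addition the computation gives a barrier of 6.0 kcal/mol. Over the whole step it has a -21.7 kcal/mol reaction energy between the minima at either end. The start is one located arrangement of the partners, in one conformer, which need not be the lowest. The potential stands in for ωB97M-V in def2-TZVPD.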